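`C[C:1](=O)[NH:7]/[C:4](O)=[CH:5]\O`

The bonds to be made and broken, C4-C1, N7-C5 and N7-C1, are read from the labels of this reaction: `C[C:1](=O)[NH:7]/[C:4](O)=[CH:5]\O>>C[C:1](=O)[C@:4]1(O)[C@H:5](O)[NH:7]1`. This step is classed by the bonds that change in it: a carbon-carbon bond forms, a carbon-nitrogen bond forms, a carbon-nitrogen bond breaks and a carbon-carbon double bond becomes a single bond; the other members are steps that start from one molecule, taken from two public data sets and computed anew, that share this pattern. For the class it counts which bonds change and which of them share an atom, nothing else in the molecule; no member has more than 10 non-hydrogen atoms. The reactant is an open chain. At one end stands an acetyl group, in which C1 carries the methyl group and the carbonyl oxygen. C1 is bonded to N7, a nitrogen with one hydrogen, and the two atoms belong to an amide group. On its other side N7 is bonded to C4. C4 carries a hydroxyl group and is double-bonded to C5, and C5 carries a second hydroxyl group and a hydrogen. Each end of that carbon-carbon double bond bears oxygen, and C4 bears nitrogen as well. In this one step N7-C1 breaks, and C4-C1 forms, joining the acetyl group to C4. N7-C5 closes, and C4-C5 drops to a single bond. The product holds a new three-membered ring of C4, C5 and N7. In it N7 bears a hydrogen, C4 bears the acetyl group and a hydroxyl group, and C5 bears a hydroxyl group and a hydrogen. Both ring carbons are drawn with a defined configuration. In this class one molecule passes through the saddle point; its barriers here are measured from the minimum at the reactant end of the path, at B3LYP-D3(BJ)/def2-SVP, gas phase, on that level's own geometries and harmonic frequencies. Zero-point energy is what a molecule's vibrations keep at absolute zero; a barrier takes in its change from starting point to saddle point. This step's barrier goes from 79.0 kcal/mol in electronic energy to 76.7 kcal/mol with zero-point energy: by -2.3 kcal/mol. Among 180 steps of this class the correction runs from -3.8 kcal/mol to -1.2 kcal/mol in four cases of five, with -2.0 kcal/mol as its median; the step told here lies inside that range. The rule to carry over: electronic barrier less 2.0 kcal/mol gives the barrier with zero-point energy, within 1.8 kcal/mol for at least four in five counted steps. 79.0 kcal/mol less 2.0 kcal/mol leaves 77.0 kcal/mol; computed: 76.7 kcal/mol; the gap, 0.3 kcal/mol, lies inside the margin.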